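`O=C1CC[N+:4](=[CH2:3])[N-:1]1.CCC(=O)/[CH:2]=[CH:8]\C>>CCC(=O)[C@@H:2]1[N:1]2C(=O)CC[N:4]2[CH2:3][C@@H:8]1C`

`O=C1CC[N+:4](=[CH2:3])[N-:1]1.C/[CH:8]=[CH:2]\C=O>>C[C@H:8]1[CH2:3][N:4]2CCC(=O)[N:1]2[C@H:2]1C=O`

The two reactions drawn here belong to one class: read from left to right, each is a 1,3-dipolar cycloaddition of an azomethine imine to an alkene.

The propanoyl member and the formyl member share one azomethine imine, drawn as a five-membered ring that holds two nitrogens, a carbonyl group and two methylene groups. In it, N1 carries the negative charge and is bonded to the carbonyl carbon. N4 carries the positive charge and a double bond to the methylene carbon C3, which stands outside the ring. Each alkene partner has a double bond between C8 and C2, with a methyl group on C8 and a carbonyl group on C2. In both reactions two bonds form, C3-C8 and N1-C2. C3-N4 drops to a single bond, and C8-C2 drops to a single bond. The one group that is changed stands on C2, an atom that gains a bond: it is propanoyl in the propanoyl member and formyl in the formyl member. Its carbonyl carbon is joined directly to C2 and bears an ethyl group in the first case and a hydrogen in the second. Each product is uncharged and consists of two five-membered rings that share the nitrogen-nitrogen bond. The new ring runs through N1, C2, C8, C3 and N4.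

The geometries come from B3LYP-D3(BJ)/def2-SVP for both levels; which barrier is the lower is said only for gaps over 1.0 kcal/mol; all barriers here are electronic energies in the gas phase; a barrier means, for both members, the height above the separated molecules.

The barriers at M06-2X/def2-TZVP are 5.0 kcal/mol for the propanoyl member and 6.2 kcal/mol for the formyl member; between the two lies a gap of 1.2 kcal/mol, the propanoyl member being the lower.

For the propanoyl member the barrier at ωB97M-V/def2-TZVP is 4.5 kcal/mol, for the formyl member it is 6.1 kcal/mol; between the two lies a gap of 1.6 kcal/mol, the propanoyl member being the lower.

Going from M06-2X/def2-TZVP to ωB97M-V/def2-TZVP, the barrier of the propanoyl member moves by -0.5 kcal/mol, that of the formyl member by -0.1 kcal/mol; the formyl member's barrier less the propanoyl member's makes a gap of +1.2 kcal/mol before the change and of +1.6 kcal/mol after, a move of 0.4 kcal/mol.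

Among 262 counted pairs that 305 reactions of the class form, barriers move by 0.7 kcal/mol in the median, gaps by 0.2 kcal/mol, each taken without its sign; in eight of ten pairs the gap moves by 0.4 kcal/mol at most; where the gap is called at M06-2X/def2-TZVP, in 208 pairs, the order holds at ωB97M-V/def2-TZVP in 200, turns in none and is too close to call in 8; this pair is one of those counted.

As for a further pair of this class, the gap at ωB97M-V/def2-TZVP is estimated as the gap at M06-2X/def2-TZVP, plus or minus 0.4 kcal/mol in eight cases of ten; the barriers themselves move at least twice as far: 0.7 kcal/mol in the median against 0.2 kcal/mol; what is counted is what the change of level does to a pair's gap, not the error of either level.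

This pair's gap moves by 0.4 kcal/mol, within the allowance of 0.4 kcal/mol; the pair's order holds: the propanoyl member has the lower barrier at M06-2X/def2-TZVP and at ωB97M-V/def2-TZVP.

How often such an estimate holds was counted on some computed cases of the class; for further cases it may hold less often.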